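Here is the step as drawn, and I want you to begin with the groups on its reacting atoms: `O=[N+]([O-])c1cccc([C:6](=[O:7])[N-:9][N+:3]#[C:8]c2ccccc2)c1>>O=[N+]([O-])c1cccc(-[c:6]2[o:7][c:8](-c3ccccc3)[n:3][n:9]2)c1`. As drawn, from left to right, this step is a ring closure of an N-acyl nitrile imine to a 1,3,4-oxadiazole.

Which groups sit on the reacting atoms? Start at C6, the carbonyl carbon. It carries O7 as its double-bonded oxygen, and it carries a benzene ring with a nitro group in the meta position. Its third neighbour is N9, which bears a formal negative charge. Next to N9 stands N3, which bears a formal positive charge, and N3 is triple-bonded to C8. And what sits on C8? A plain phenyl ring, with no substituent on it. You can read the reactant as an open chain of five atoms, O7, C6, N9, N3 and C8, with an aryl group on each of its two carbons.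

Where does the new bond go? The two ends of that chain are O7 and C8. C8-O7 forms, so a ring closes. No bond breaks in this step, but three others change their order. C6-O7 drops to a single bond. N9-C6 rises to a double bond. C8-N3 drops from a triple bond to a double bond.

And what is new in the product? It has a five-membered ring in which O7 bridges C6 and C8, each of those carbons keeps its aryl group, and N9 and N3 bear no formal charge. The nitro group takes no part in any of these bond changes.

Barriers from the reactant at its lowest located minimum, in electronic energy, in the gas phase, on geometries optimised at B3LYP-D3(BJ)/def2-SVP. Between B3LYP-D3(BJ)/def2-SVP and B3LYP-D3(BJ)/def2-TZVP this step's barrier moves by -0.1 kcal/mol: from 7.1 kcal/mol to 7.0 kcal/mol. For that change the class's median is -0.2 kcal/mol over 97 steps computed alike; eight of ten lie between -0.9 kcal/mol and -0.1 kcal/mol; this step lies at the upper edge of that span. A small median move, -0.2 kcal/mol: what counts on a next step of this class computed alike is the allowance, 0.7 kcal/mol around the barrier at B3LYP-D3(BJ)/def2-SVP with the median added: it held in eight of ten or more of these steps. This step's own sum, 6.9 kcal/mol, misses its barrier at B3LYP-D3(BJ)/def2-TZVP by 0.1 kcal/mol: within the allowance; taken as it is, the barrier at B3LYP-D3(BJ)/def2-SVP misses that at B3LYP-D3(BJ)/def2-TZVP by 0.1 kcal/mol; this step is one of the 97 steps counted.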